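What happens, bond by bond, when this nitrone meets this alkyne, and how high is the barrier of the step?

Begin with what sits on the reacting atoms in the drawing: `C=CC[N+:5](=[CH2:9])[O-:7].c1csc([C:1]#[CH:6])c1>>C=CC[N:5]1[CH2:9][CH:6]=[C:1](c2cccs2)[O:7]1`. The step drawn here, read from left to right, is a 1,3-dipolar cycloaddition of a nitrone to an alkyne.

Take the nitrone `C=CC[N+:5](=[CH2:9])[O-:7]` atom by atom. Its three reacting atoms are C9, N5 and O7. C9 is an unsubstituted methylene end, with two hydrogens and a double bond to N5. N5 bears the formal positive charge and, as its third substituent, an allyl group, whose terminal carbon-carbon double bond lies outside the reacting atoms and stands unchanged in the product. O7 bears the formal negative charge and is bonded to N5 alone.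

The alkyne `c1csc([C:1]#[CH:6])c1` is a terminal one. C6 carries one hydrogen beyond its triple bond to C1. C1 carries a thiophene ring, joined through the ring carbon next to sulfur.

The drawing pairs the ends in one way: the methylene end C9 meets the hydrogen-bearing C6, and O7 meets C1, the carbon with the thiophene ring. Two bonds form in this step, C9-C6 and O7-C1. C9-N5 drops to a single bond, and C6-C1 drops from a triple to a double bond.

The product `C=CC[N:5]1[CH2:9][CH:6]=[C:1](c2cccs2)[O:7]1` has a new five-membered ring and carries no formal charges. In that ring, N5 keeps the allyl group, C1 keeps the thiophene ring, C6 keeps its hydrogen, and O7 is bonded to both N5 and C1.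

Geometries from B3LYP-D3(BJ)/def2-SVP; on them electronic energies in the gas phase, barriers from the separated molecules. This step's barrier reads 6.6 kcal/mol at B3LYP-D3(BJ)/def2-SVP and 11.1 kcal/mol at B3LYP-D3(BJ)/def2-TZVP, a move by +4.5 kcal/mol. The 194 steps of its class computed alike show +4.6 kcal/mol in the median for that change, eight of ten between +3.8 kcal/mol and +5.4 kcal/mol: this step lies inside that span. For a next step of this class computed alike: add the class's median to the barrier at B3LYP-D3(BJ)/def2-SVP and allow for 0.8 kcal/mol: so near the sum came to the barrier at B3LYP-D3(BJ)/def2-TZVP in eight of ten or more of these steps. For this step too the sum came within the allowance: 11.2 kcal/mol, 0.1 kcal/mol from its barrier at B3LYP-D3(BJ)/def2-TZVP.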